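The forecaster thought of the azo bridge as soon as it saw the structures. The step as drawn is `C[C@H]1[C@H](S(C)(=O)=O)[C@:8]2(C)[N:6]=[CH:4][C@H:5]1[N:3]=[N:1]2>>C[C@H]1[C@H](S(C)(=O)=O)[C:8](C)=[N:6][CH:4]=[CH:5]1.[N:3]#[N:1]`. As drawn, from left to right, this step is a retro-Diels-Alder loss of dinitrogen from the bicyclic adduct of an azine and an alkene.

The reactant is a six-membered ring of five carbons and one nitrogen, spanned by a bridge of two nitrogens. N1 and N3 make up that bridge, tied to C8 at one end and to C5 at the other. C8 also carries a methyl group and is bonded to N6. C5 is bonded to C4. C8-N1 and N3-C5 break, and the bridge leaves as dinitrogen. In the ring, C8-N6 rises to a double bond, C5-C4 rises to a double bond, and C4-N6 drops to a single bond, while in the bridge N1-N3 rises to a triple bond.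

The forecaster reasoned that the two breaking bonds were not equivalent. It reasoned that stretching C8-N1 would build positive or radical character at C8. The forecaster argued that the lone pair on N6 and the methyl group would stabilise that character. It expected C8-N1 to lead and to be well stretched at the transition state. C5 was thought to be less able to stabilise partial bond breaking. N3-C5 should therefore still be only modestly elongated at that point.

For the height of the climb, the forecaster reasoned that the step would need real heating because both carbon-nitrogen bonds were strong. It also reasoned that the gain from forming dinitrogen and the conjugated ring would come only after the transition state. The energy released should pull the transition state toward the reactant side. The forecaster judged that the need to stretch two bonds would keep it from being truly early. The forecaster concluded that the transition state would be central, with the leading bond far along and the other only beginning to break.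

Now to the energies. Unless something else is named, an energy here is an electronic energy at ωB97X-D/def2-TZVP on geometries from B3LYP-D3(BJ)/def2-SVP in the gas phase, and a barrier is counted from the reactant at its lowest located minimum. The balance of the step is a reaction energy in electronic energy between the separate, relaxed molecules of the two sides at ωB97X-D/def2-TZVP//B3LYP-D3(BJ)/def2-SVP in the gas phase that comes to -38.2 kcal/mol. For the climb, the calculation gives a 9.6 kcal/mol barrier in electronic energy above the reactant at its lowest located minimum at ωB97X-D/def2-TZVP//B3LYP-D3(BJ)/def2-SVP in the gas phase. The blind forecast of 32.0 kcal/mol for the barrier in electronic energy above the reactant at its lowest located minimum at ωB97X-D/def2-TZVP//B3LYP-D3(BJ)/def2-SVP in the gas phase was 22.4 kcal/mol too high.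

Next come the two ends of the bridge. The optimised structures have C8-N1 measuring 1.54 Å at the reactant end of the path and C8-N1 measuring 1.84 Å at the transition state. The forecast of 2.20 Å for C8-N1 was 0.36 Å too long. At the other end of the bridge the calculation has N3-C5 measuring 1.51 Å at the reactant end of the path and N3-C5 measuring 1.79 Å at the transition state. The forecast of 1.88 Å for N3-C5 was 0.09 Å too long, which counts as a hit.

How far has each bond come at the saddle point? By bond order is meant the Wiberg bond order in the IAO basis, by charge the IAO charge, at B3LYP-D3(BJ)/def2-SVP. The breaking bonds show C8-N1 with a bond order of 0.55 at the transition state and N3-C5 with a bond order of 0.60. Around the ring stand C8-N6 with a bond order of 1.24, C5-C4 with a bond order of 1.22 and C4-N6 with a bond order of 1.59. The departing bridge has N1-N3 with a bond order of 2.32. Along the path the bonds change in one stage, and along the path C8-N1 and N3-C5 change together. At the transition state, C8-N1 and N3-C5 are about equally far along. C8-N1 stands at 39% of its change in bond order at the transition state, and N3-C5 stands at 35% of its change in bond order. The two bonds are more nearly in step than the forecaster expected. On average the two breaking bonds stand at 37% of their change in bond order. On the shape of the saddle point, the blind forecast that the transition state would be central does not hold: the saddle point is early.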